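In `CS(=O)(=O)[N:8]=[N+:2]=[N-:3].O=[N+]([O-])[CH:5]=[CH2:9]>>CS(=O)(=O)[N:8]1[N:2]=[N:3][CH2:9][C@H:5]1[N+](=O)[O-]`, two bonds have to be made, N8-C5 and N3-C9. C5-C9 drops to a single bond, and N8-N2 drops to a single bond too. On the left I see two separate molecules: an azide with a methanesulfonyl group on N8, and an alkene with a nitro group on C5 and a bare methylene end at C9. On the right there is one molecule. N8, N2, N3, C9 and C5 are joined up, so a ring of five atoms closes, and the nitro group stays on C5. The step drawn here, read from left to right, is a 1,3-dipolar cycloaddition of an azide to an alkene.

Before planning around this step, I want to know how high the saddle point between the two ends is. The same saddle point can be quoted in several kinds of energy, so which number am I looking at? And where does the step end up?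

Unless something else is named, barriers are counted from the separated molecules and given in electronic energy, in the gas phase, at ωB97M-V/def2-TZVP//B3LYP-D3(BJ)/def2-SVP. The starting number is a barrier of 19.5 kcal/mol at ωB97M-V/def2-TZVP//B3LYP-D3(BJ)/def2-SVP in the gas phase, in electronic energy, above the separated molecules. The vibrations come in next, and with zero-point energy the saddle point stands at a barrier of 20.9 kcal/mol at ωB97M-V/def2-TZVP//B3LYP-D3(BJ)/def2-SVP in the gas phase, in electronic energy with zero-point energy, above the separated molecules. Counting in enthalpy, the calculation gives a barrier of 20.2 kcal/mol at ωB97M-V/def2-TZVP//B3LYP-D3(BJ)/def2-SVP in the gas phase, in enthalpy, above the separated molecules. Free energy is the next stop on the way, and there we arrive at a barrier of 34.5 kcal/mol at ωB97M-V/def2-TZVP//B3LYP-D3(BJ)/def2-SVP in the gas phase, in free energy (harmonic, 1 atm), above the separated molecules.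

Soft vibrations can also be handled another way. The treatment of low modes after Grimme gives each vibration an entropy between that of a harmonic oscillator and that of a free rotor, closer to the rotor the softer the vibration, while zero-point energy and enthalpy stay harmonic. With that treatment, the same saddle point carries a barrier of 34.7 kcal/mol at ωB97M-V/def2-TZVP//B3LYP-D3(BJ)/def2-SVP in the gas phase, in free energy (low modes after Grimme, 1 atm), above the separated molecules.

The remaining choice is the standard state. On that footing the harmonic treatment comes to a barrier of 32.6 kcal/mol at ωB97M-V/def2-TZVP//B3LYP-D3(BJ)/def2-SVP in the gas phase, in free energy (harmonic, 1 M), above the separated molecules. The low-mode treatment on the same footing brings a barrier of 32.8 kcal/mol at ωB97M-V/def2-TZVP//B3LYP-D3(BJ)/def2-SVP in the gas phase, in free energy (low modes after Grimme, 1 M), above the separated molecules.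

Now for the far end of the path, the ring itself. The step has a -18.7 kcal/mol reaction energy at B3LYP-D3(BJ)/def2-SVP in the gas phase, in electronic energy, between the minima at the two ends of the path. The path shows a -24.8 kcal/mol reaction energy at ωB97M-V/def2-TZVP//B3LYP-D3(BJ)/def2-SVP in the gas phase, in electronic energy, between the minima at the two ends of the path.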